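`C/[C:5](C1OCCO1)=[S+:4]\[O-:8].FC(F)(F)[C:1]#[CH:9]>>C[C@@:5]1(C2OCCO2)[S:4][O:8][C:1](C(F)(F)F)=[CH:9]1`

`C/[C:5](c1ccccc1Cl)=[S+:4]\[O-:8].FC(F)(F)[C:1]#[CH:9]>>C[C@:5]1(c2ccccc2Cl)[S:4][O:8][C:1](C(F)(F)F)=[CH:9]1`

One class holds both reactions shown: taken from left to right as drawn, either one is a 1,3-dipolar cycloaddition of a sulfine (a thiocarbonyl oxide) to an alkyne.

The single change between the two reactions is the group on C5. The 1,3-dioxolan-2-yl member carries there a saturated five-membered ring with two oxygen atoms, bound to C5 through the carbon between those oxygens; the 2-chlorophenyl member carries a benzene ring, bound to C5 through a ring carbon whose ring neighbour bears chlorine. The left-hand side of each reaction holds two molecules. One is the sulfine, in which C5 bears a methyl group and the varied group and is double-bonded to S4, with a positive formal charge on S4 and a negative one on O8. The other is the alkyne, whose C1 bears the trifluoromethyl group and whose C9 bears hydrogen. The right-hand side of each reaction holds one neutral molecule, built on a five-membered ring that runs C5, S4, O8, C1, C9. Two bonds form in both reactions: C5-C9 and O8-C1. No bond between the labelled atoms is gone. C5-S4 drops to a single bond, and C9-C1, triple on the left, is double on the right. On both sides the varied group sits directly on C5, an atom whose bonds change; on the right-hand side C5 is a ring atom. The chlorine of the 2-chlorophenyl member stands further off.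

Neither the kind of energy nor the level changes: each number is an electronic reaction energy at B3LYP-D3(BJ)/def2-SVP; the structures of reactants and products were optimised once, in the gas phase, and both media use them; one definition serves both members: right-hand side less left-hand side, taken between the separate, relaxed molecules of the two sides; two reaction energies within 1.0 kcal/mol of each other are too close to call; otherwise the more negative one is named as the lower.

The 1,3-dioxolan-2-yl member has a reaction energy of -68.2 kcal/mol in the gas phase, the 2-chlorophenyl member one of -64.8 kcal/mol, so that the 1,3-dioxolan-2-yl member lies 3.4 kcal/mol lower.

In a conductor-like polarizable continuum model of acetonitrile the reaction energy of the 1,3-dioxolan-2-yl member is -63.8 kcal/mol and that of the 2-chlorophenyl member -60.9 kcal/mol: the 1,3-dioxolan-2-yl member is lower in reaction energy by 2.9 kcal/mol.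

Run the 2-chlorophenyl member's reaction forwards and the 1,3-dioxolan-2-yl member's backwards, on paper: the energy of that exchange is the 2-chlorophenyl member's reaction energy less the 1,3-dioxolan-2-yl member's.

The 1,3-dioxolan-2-yl member's reaction energy shifts by +4.4 kcal/mol between the gas phase and the conductor-like model of acetonitrile; the 2-chlorophenyl member's shifts by +3.9 kcal/mol; that takes the difference from +3.4 kcal/mol to +2.9 kcal/mol: a change of 0.5 kcal/mol.

For 566 pairs from 461 reactions of the class, 0.5 kcal/mol is the median size of a difference's change, 4.7 kcal/mol that of a reaction energy's shift; in eight pairs out of ten the change is 1.0 kcal/mol or less; a lower member is named in the gas phase in 435 pairs; in the conductor-like model of acetonitrile that member stays lower in 411, gives way in 1, and the call is too close in 23; that count includes this pair.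

Looking ahead to the next pair of this class, take the difference in the conductor-like model of acetonitrile to be its value in the gas phase: within 1.0 kcal/mol of that value eight times out of ten; of the 435 ranked pairs the ranking survives in 411; single reaction energies are shifted at least twice as much, 4.7 kcal/mol against 0.5 kcal/mol in the median; agreement between the two settings is counted; the accuracy of the continuum model is a separate matter.

In this pair the difference changes by 0.5 kcal/mol, within the rule's 1.0 kcal/mol; the ranking is the same both times: the 1,3-dioxolan-2-yl member lies lower in the gas phase and in the conductor-like model of acetonitrile.

How often such an estimate holds was counted on some computed cases of the class; for further cases it may hold less often.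

A basis as small as def2-SVP describes oxidised sulfur poorly. On the same geometries the more reliable ωB97M-V/def2-TZVP gives gas-phase reaction energies of -56.9 kcal/mol for the 1,3-dioxolan-2-yl member and -55.8 kcal/mol for the 2-chlorophenyl member. In acetonitrile, by the same solvent shifts as above, they become -52.5 kcal/mol for the 1,3-dioxolan-2-yl member and -51.9 kcal/mol for the 2-chlorophenyl member, so there the two reaction energies are too close to rank.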